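In `N#[C:7][CH2:6][C:4]1([OH:5])CC1>>C1C[C:4]1=[CH2:6].N#[C:7][OH:5]` the bond O5-C7 forms. The bond C6-C7 breaks, and the bond O5-C4 breaks as well. C4-C6 rises to a double bond. The steps of one class all share one pattern of changing bonds between the same elements; in this step a carbon-oxygen bond forms, a carbon-carbon bond breaks, a carbon-oxygen bond breaks and a carbon-carbon single bond becomes a double bond; the members are steps that start from one molecule, taken from two public data sets and computed anew. The class takes in which changing bonds share an atom and leaves out all else in a structure; in size the members go up to 10 non-hydrogen atoms. The reactant `N#[C:7][CH2:6][C:4]1([OH:5])CC1` is built on a three-membered carbon ring. One ring atom, C4, carries no hydrogen and bears two groups outside the ring: a hydroxyl group, with oxygen O5, and the methylene carbon C6. The other two ring atoms are unlabelled methylene carbons. C6 holds two hydrogens and links C4 to C7, the carbon of a cyano group, whose triple bond runs to an unlabelled nitrogen. The reacting atoms lie in one chain, O5 on C4, C4 on C6 and C6 on C7, with O5 and C7 at its two ends. The drawing shows no formal charge on any atom. At the saddle point these four atoms form a ring of four atoms. Two molecules come out of the one. In `[CH2:6]=[C:4]1CC1` the ring carbon C4 bears C6 as a terminal methylene end, joined to the ring by a double bond. In `N#[C:7][OH:5]` the cyano carbon C7 bears O5 as its hydroxyl group. The geometries come from B3LYP-D3(BJ)/def2-SVP; the barriers, electronic energies in the gas phase, count from the minimum at the reactant end of the path. +0.2 kcal/mol: by so much this step's barrier moves from B3LYP/def2-SVP, 85.8 kcal/mol, to B3LYP-D3(BJ)/def2-SVP, 86.0 kcal/mol. Eight of ten of the 343 steps of its class computed alike show a move between -0.8 kcal/mol and +0.4 kcal/mol, with a median of -0.1 kcal/mol: this step lies inside that span. In the median the class hardly moves, by -0.1 kcal/mol: what matters is the allowance; take the barrier at B3LYP/def2-SVP of a next step computed alike and add the median of its class; the barrier at B3LYP-D3(BJ)/def2-SVP should lie within 0.7 kcal/mol of that: of the steps counted, eight of ten or more bear that out. Left as it stands, this step's 85.8 kcal/mol at B3LYP/def2-SVP lies 0.2 kcal/mol from its barrier at B3LYP-D3(BJ)/def2-SVP; adding the median gives 85.7 kcal/mol and leaves 0.3 kcal/mol: within the allowance; here the barrier at B3LYP/def2-SVP taken as it is lies nearer than the sum. The 343 steps counted include this step. On the same geometries the more reliable ωB97M-V/def2-TZVP gives this step a barrier of 93.0 kcal/mol.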